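How do I read two reactions side by side, starting from nothing but their drawings?

Begin by setting both down: the first reaction is `C[CH2:3][C:10](=O)[C@@H:4](N)[CH:8]=O>>N[CH:4]=[C:10]=O.C[CH2:3][CH:8]=O`, and the second reaction is `O=[C:6](CCO)[O:5][CH3:7]>>[O:5]=[CH2:7].O=[CH:6]CCO`. The labels mark the atoms whose bonds change, and every unlabelled atom keeps its neighbours from start to end. Three questions then carry you through each drawing: what the molecule is, which bonds between named atoms change, and what stands at the end that was absent at the start.

Take the first reaction. What goes in is `C[CH2:3][C:10](=O)[C@@H:4](N)[CH:8]=O`, a short chain with a ketone in the middle and an aldehyde at one end. Walk along it from the methyl end: the methyl carbon, then the methylene carbon C3, then the ketone carbon C10, then C4, a stereocentre bearing an amino group and a hydrogen, and finally the aldehyde carbon C8. The ethyl group is attached to C10, and the aldehyde carbon C8 is attached to C4.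

Now the changes. One bond forms: C3-C8. Two bonds break: C4-C8 and C3-C10. C4-C10 rises to a double bond. Put a finger on each labelled atom and count its neighbours. C10 begins with three, namely C3, C4 and its oxygen, and ends with two, C4 and its oxygen. C4 begins with four and ends with three, having exchanged nothing and simply parted from C8. C8 keeps three neighbours, with C3 in the place of C4. The reacting atoms form a ring of four atoms at the saddle point: C3, C10, C4 and C8.

At the end, the ethyl group and C8 make up propanal, `C[CH2:3][CH:8]=O`, a new aldehyde in which C8 bears the ethyl group. C4 and C10 stand in `N[CH:4]=[C:10]=O`, an aminoketene, with the amino group on C4 and the oxygen on C10. The stereocentre at C4 is gone, and the ketone has become a ketene. Every hydrogen in this drawing stays on the atom that carried it at the start.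

All barriers here stand at ωB97M-V/def2-TZVP on geometries from B3LYP-D3(BJ)/def2-SVP in the gas phase; each barrier is counted from the minimum at the reactant end of the path. A frequency calculation at B3LYP-D3(BJ)/def2-SVP gives the zero-point and thermal terms; the temperature is 298.15 K. The barrier of the first reaction, kind by kind, in kcal/mol: 83.3 (electronic energy), 80.7 (with zero-point energy), 80.5 (enthalpy), 81.4 (free energy, harmonic, 1 atm), 81.1 (free energy, low modes after Grimme, 1 M).

The second reaction starts from `O=[C:6](CCO)[O:5][CH3:7]`, a methyl ester whose acid part is a chain of three carbons ending in a hydroxyl group. Its carbonyl carbon is C6, the oxygen joining that carbon to the methyl group is O5, the methyl carbon is C7, and H7 is one of the hydrogens on C7. From C6 the chain runs through two methylene carbons to the hydroxyl group, and those atoms carry no label.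

One bond forms: C6-H7. Two bonds break: C7-H7 and O5-C6. C7-O5 rises to a double bond. Count neighbours here too. C6 begins with three and ends with three, with H7 in the place of O5. C7 keeps O5 and parts from H7. O5 begins with two neighbours, C6 and C7, and ends with C7 alone. The reacting atoms form a ring of four atoms at the saddle point: H7, C7, O5 and C6.

At the end, O5 and C7 make up formaldehyde, `C=O`. C6 has become an aldehyde carbon in `O=CCCO`, a hydroxy aldehyde with the hydroxyl group still at the end of its chain. The ester group is gone.

From electronic energy to free energy, the second reaction's barrier in kcal/mol reads 82.4 (electronic energy), 78.5 (zero-point energy added), 78.2 (enthalpy), 79.2 (free energy, harmonic, 1 atm), 78.9 (free energy, low modes after Grimme, 1 M). Moving the standard state from 1 atm to 1 M leaves both free-energy barriers as they are: in each reaction one species goes in and one saddle point comes out. The low modes' treatment after Grimme moves the first reaction's barrier by about -0.3 and the second's by about -0.4 kcal/mol in the last step, apart from the standard state.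

Read the two drawings across now. Each has one bond that forms, two that break and one that rises to a double bond, and each has a ring of four atoms at its saddle point. What changes partner is an ethyl group in the first reaction and a hydrogen in the second reaction. The molecules are unlike in much else: a ketone, an aldehyde and an amino group in the first reaction, an ester and a hydroxyl group in the second reaction. The ends are unlike too, a ketene beside an aldehyde in the first reaction, aldehydes alone in the second reaction.

Across the two reactions, in the second reaction a hydrogen is among the atoms whose bonds form or break, in the first reaction none is; both start from one molecule and end as more than one; the two are paired because their electronic barriers lie within 5.0 kcal/mol, their heavy atoms within three, they share no molecule and are not of one class. In electronic energy the two barriers lie within 1.0 kcal/mol of each other; in free energy (low modes after Grimme, 1 M) the first reaction's is the higher by 2.2 kcal/mol. Zero-point energy changes the first reaction's barrier less the second's by +1.3, the step to enthalpy by +0.1, the step to free energy by -0.1 and the last step by 0.0 kcal/mol: +1.3 kcal/mol in all, from +0.9 kcal/mol in electronic energy to +2.2 kcal/mol in free energy (low modes after Grimme, 1 M); a plus raises the first reaction's barrier against the second's. The largest of the four parts is that of zero-point energy; that step leads in 81 of every 100 pairs of this kind (a hydrogen at the changing bonds in one reaction alone; both from one molecule to more than one) chosen as this one is, computed alike, in which one step leads at all. Zero-point energy shifts the second reaction's barrier by -3.9 and the first reaction's by -2.6 kcal/mol; the lower of the two steps is the second reaction's.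

Return to the methyl group of the ester, where C7-H7 breaks: it is one of the carbon-hydrogen bonds on the carbon that also carries O5.

As drawn, the first reaction starts with nine bonds to hydrogen, the second with eight. The first reaction has nine modes above 2,500 cm-1 in the reactant and nine at the saddle point; the second has eight and seven; in both the first count equals the number of bonds to hydrogen atoms; the second reaction has one such mode fewer at its saddle point and one bond to hydrogen that breaks, C7-H7; the first reaction has none fewer and none that breaks. Of the two zero-point steps the modes above 2,500 cm-1 give 0.0 in the first reaction and -4.8 kcal/mol in the second, the lower in the second reaction; all other modes together give -2.6 in the first and +0.9 kcal/mol in the second. In this pair, as in 82 of 100 of its kind, the lower zero-point step is that of the reaction with a hydrogen among the atoms whose bonds form or break; here every pair of the kind is counted, whichever step leads, and only the two zero-point steps are compared. In the second reaction one stretch of a bond to hydrogen, a mode above 2,500 cm-1, is there in the reactant and not at the saddle point: that of the bond that breaks; its zero-point energy comes off the barrier; all other modes together close again 3.5 kcal/mol of the gap of 4.8 kcal/mol that the modes above 2,500 cm-1 put between the two zero-point steps.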